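In `C[Se@@:5](=[O:8])[CH2:4][CH:7](c1ccco1)c1ccco1` the selenium atom Se5 carries three groups: a methyl group, the doubly bonded oxygen O8 and the methylene carbon C4. Next to C4 stands C7, which bears two furan rings and the hydrogen H7. The oxygen on selenium and the hydrogen on C7 are linked through the chain of Se5, C4 and C7.

The reaction as drawn is `C[Se@@:5](=[O:8])[CH2:4][CH:7](c1ccco1)c1ccco1>>C[Se:5][OH:8].c1coc([C:7](c2ccco2)=[CH2:4])c1`. As drawn, from left to right, this step is a selenoxide syn elimination.

On the right stand two molecules. In `C[Se:5][OH:8]`, O8 holds the former H7 and selenium still carries its methyl group. In `[CH2:4]=[C:7](c1ccco1)c1ccco1`, both furan rings remain on C7 and C4 is a methylene end. Reading across the equation, H7-O8 forms, H7-C7 breaks and C4-Se5 breaks, while C7-C4 rises to a double bond and Se5-O8 drops to a single bond.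

Two questions stand open for this step. How high does its saddle point lie above the reactant? And how far do that barrier and the reaction energy differ from one level to another?

The saddle point and the minima on both sides were optimised at B3LYP-D3(BJ)/def2-SVP, and each further level discussed here is a single point on those structures. As the convention for what comes next, here the level is B3LYP-D3(BJ)/def2-SVP in the gas phase, energies are told in electronic energy and a barrier is measured from the reactant at its lowest located minimum, save where something else is named. For the path from the selenium compound to its saddle point, the calculation finds a 12.1 kcal/mol barrier above the reactant at its lowest located minimum, in electronic energy at B3LYP-D3(BJ)/def2-SVP in the gas phase. Between the two sides of the equation stands a reaction energy that comes to -5.9 kcal/mol between the separate, relaxed molecules of the two sides, in electronic energy at B3LYP-D3(BJ)/def2-SVP in the gas phase.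

The series continues with B3LYP/6-31G(d). Its single point on the structures of this step gives a 14.4 kcal/mol barrier above the reactant at its lowest located minimum, in electronic energy at B3LYP/6-31G(d)//B3LYP-D3(BJ)/def2-SVP in the gas phase. Set against B3LYP-D3(BJ)/def2-SVP, B3LYP/6-31G(d)//B3LYP-D3(BJ)/def2-SVP raises the barrier, counted from the reactant at its lowest located minimum, by 2.3 kcal/mol; both barriers are in electronic energy in the gas phase. For the two sides of the equation, the same level yields a reaction energy that comes to -11.8 kcal/mol between the separate, relaxed molecules of the two sides, in electronic energy at B3LYP/6-31G(d)//B3LYP-D3(BJ)/def2-SVP in the gas phase.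

Then comes ωB97X-D/def2-SVP. The saddle point of the elimination now stands at a 16.8 kcal/mol barrier above the reactant at its lowest located minimum, in electronic energy at ωB97X-D/def2-SVP//B3LYP-D3(BJ)/def2-SVP in the gas phase. Set against B3LYP-D3(BJ)/def2-SVP, ωB97X-D/def2-SVP//B3LYP-D3(BJ)/def2-SVP raises the barrier, counted from the reactant at its lowest located minimum, by 4.7 kcal/mol; both barriers are in electronic energy in the gas phase. The products and the reactant are separated by a reaction energy that comes to -3.7 kcal/mol between the separate, relaxed molecules of the two sides, in electronic energy at ωB97X-D/def2-SVP//B3LYP-D3(BJ)/def2-SVP in the gas phase.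

The remaining level in this case is M06-2X/def2-TZVP. Here the selenium compound faces an 18.5 kcal/mol barrier above the reactant at its lowest located minimum, in electronic energy at M06-2X/def2-TZVP//B3LYP-D3(BJ)/def2-SVP in the gas phase. Set against B3LYP-D3(BJ)/def2-SVP, M06-2X/def2-TZVP//B3LYP-D3(BJ)/def2-SVP raises the barrier, counted from the reactant at its lowest located minimum, by 6.4 kcal/mol; both barriers are in electronic energy in the gas phase. For the formation of the two products, the calculation yields a reaction energy that comes to -5.6 kcal/mol between the separate, relaxed molecules of the two sides, in electronic energy at M06-2X/def2-TZVP//B3LYP-D3(BJ)/def2-SVP in the gas phase.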